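The ring compound `C[C:1]1([CH3:5])N[C:2]1=O` is a ring of three atoms: the quaternary carbon C1, a nitrogen that bears one hydrogen, and the carbonyl carbon C2. C1 carries two methyl groups, and one of them is C5 with the hydrogen H5. The partner `C[N:8]=[CH2:4]` is an imine whose nitrogen N8 bears a methyl group and whose carbon C4 is an unsubstituted methylene end.

The product `C[NH:8][CH2:4][C:2](=O)N[C:1](C)=[CH2:5]` is an open chain. Reading it against the two reactants gives the list of changes. C4-C2 forms, which joins the methylene carbon to the carbonyl carbon. N8-H5 forms, which puts the hydrogen on the imine nitrogen. C1-C2 breaks, which opens the small ring while the ring nitrogen stays bonded to both of its carbon neighbours. C5-H5 breaks, which takes the hydrogen from the methyl group. C1-C5 rises to a double bond, and C4-N8 drops to a single bond. The reacting atoms C2, C1, C5, H5, N8 and C4 form a ring of six atoms at the transition state.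

Three things are open. Where do the atoms stand along the path, and what does each position cost? Where on that path does the transition state lie? Do the four bonds that form or break change as one event, and how far has each come at the top?

Two conventions are needed for what comes next. On the bonding side, charges are IAO charges and bond orders are Wiberg bond orders in the IAO basis. On the energy side, what follows is electronic energy at B3LYP-D3(BJ)/def2-SVP in the gas phase wherever nothing else is named, with each barrier counted from the complex of the two partners.

The place to look on the reactant side is the gap between C4 and C2, the contact of H5 with N8, and the ring bond of C1 to C2. In the calculation, 26% into the stretch of the path in which the bonds change, the electronic energy at B3LYP-D3(BJ)/def2-SVP in the gas phase stands at 29.9 kcal/mol above the complex of the two partners; C4-C2 is 2.51 Å long (bond order 0.05), N8-H5 is 1.83 Å long (0.07), C1-C2 is 1.73 Å long (0.74), C5-H5 is 1.10 Å long (0.87).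

How many stages does the path have? As computed, the path runs in one stage.

Where is the top? Along this stretch, the transition state lies at 59% of the stretch of the path in which the bonds change. As to its character, judged by how far the bond changes have come, the transition state is central.

How do the two breaking bonds compare there? The bond orders show that at the transition state, C1-C2 is further along than C5-H5. And the two forming bonds? Here C4-C2 and N8-H5 are about equally far along at the transition state. The hydrogen's old bond can also be set against the new carbon-carbon bond: C5-H5 and C4-C2 are about equally far along at the transition state.

How high is the top? The path's own level gives a barrier of 48.6 kcal/mol in electronic energy above the complex of the two partners at B3LYP-D3(BJ)/def2-SVP in the gas phase. A single-point energy on the same geometry gives a barrier of 58.4 kcal/mol in electronic energy above the complex of the two partners at ωB97M-V/def2-TZVP//B3LYP-D3(BJ)/def2-SVP in the gas phase.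

What remains is the product end. The things to look at there are whether the former H5 now sits on N8, how wide the opened ring is between C1 and C2, and how long the new bond from C4 to C2 still is. At that end, 100% into the stretch of the path in which the bonds change, the electronic energy at B3LYP-D3(BJ)/def2-SVP in the gas phase stands at 6.9 kcal/mol below the complex of the two partners; C4-C2 is 1.82 Å long (bond order 0.80), N8-H5 is 1.00 Å long (0.88), C1-C2 is 2.24 Å long (0.03), C5-H5 is 2.02 Å long (0.03).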